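`C[N:5](C)C.C#C[CH2:8][Br:6]`

One position varies in this series, the group on Br6, and four groups are tried there: propargyl, 4-fluorobenzyl, 4-cyanobenzyl and cyanomethyl. A sceptic begins by asking what stays fixed while that group changes. The amine `C[N:5](C)C` is the same throughout, with three methyl groups on N5. Its partner in the propargyl member is `C#C[CH2:8][Br:6]`, and the reaction as drawn is `C[N:5](C)C.C#C[CH2:8][Br:6]>>C#C[CH2:8][N+:5](C)(C)C.[Br-:6]`. One bond forms, N5-C8, and one breaks, C8-Br6. N5 ends with four carbon neighbours and a formal positive charge, and Br6 leaves as the anion `[Br-:6]`. No ring closes or opens in this change: the atoms that react make up a chain, N5 to C8 to Br6.

Is that true of the other three as well? The drawn reactions answer it: `C[N:5](C)C.Fc1ccc([CH2:8][Br:6])cc1>>C[N+:5](C)(C)[CH2:8]c1ccc(F)cc1.[Br-:6]`, `C[N:5](C)C.N#Cc1ccc([CH2:8][Br:6])cc1>>C[N+:5](C)(C)[CH2:8]c1ccc(C#N)cc1.[Br-:6]` and `C[N:5](C)C.N#C[CH2:8][Br:6]>>C[N+:5](C)(C)[CH2:8]C#N.[Br-:6]`. The labels N5, C8 and Br6 stand for the same roles in each of them.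

What, then, differs, and where does it sit? In every member C8 is a methylene carbon, so the change lies in the one further neighbour of C8. In the two benzyl members that neighbour is a carbon of a benzene ring, and a fluorine or a cyano group stands on the ring carbon opposite the one that bears C8. In the propargyl and cyanomethyl members the neighbour is a carbon of a triple bond, and the other atom of that triple bond is a carbon in the propargyl member and a nitrogen in the cyanomethyl member. So as drawn the four fall into two pairs: a ring on C8, or a triple bond one atom away from C8.

Do those pairs mean anything for the energy? For any answer the terms must stand clear: unless something else is named, an energy here is an electronic energy at ωB97M-V/def2-TZVP on geometries from B3LYP-D3(BJ)/ma-def2-SVP (with p functions on hydrogen) in a conductor-like polarizable continuum model of acetonitrile, and a barrier is counted from the separated molecules; the geometries were optimised in that medium too. How high, then, is the barrier in each member? In rising order of the barrier in electronic energy above the separated molecules at ωB97M-V/def2-TZVP//B3LYP-D3(BJ)/ma-def2-SVP (with p functions on hydrogen) in a conductor-like polarizable continuum model of acetonitrile: the 4-fluorobenzyl member, 6.3 kcal/mol, and the 4-cyanobenzyl member, 6.9 kcal/mol, about the same; the propargyl member, 9.2 kcal/mol, and the cyanomethyl member, 10.0 kcal/mol, about the same. How wide is the spread, and what does it come to with the energy taken from the geometry method? The calculation puts the spread at a range of 3.7 kcal/mol between the lowest and the highest value of the barrier in electronic energy above the separated molecules at ωB97M-V/def2-TZVP//B3LYP-D3(BJ)/ma-def2-SVP (with p functions on hydrogen) in a conductor-like polarizable continuum model of acetonitrile in the series. Beside it stands a range of 2.7 kcal/mol between the lowest and the highest value of the barrier in electronic energy above the separated molecules at B3LYP-D3(BJ)/ma-def2-SVP (with p functions on hydrogen) in a conductor-like polarizable continuum model of acetonitrile in the series.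

A list of barriers says nothing yet about what goes with them, and four members leave room for loose stories. Each candidate quantity has to be brought in on its own. Begin with the reaction energy: what separates the two sides of each member? In rising order of the reaction energy in electronic energy between the separate, relaxed molecules of the two sides at ωB97M-V/def2-TZVP//B3LYP-D3(BJ)/ma-def2-SVP (with p functions on hydrogen) in a conductor-like polarizable continuum model of acetonitrile: the 4-fluorobenzyl member, -25.7 kcal/mol, and the propargyl member, -25.6 kcal/mol, and the 4-cyanobenzyl member, -24.7 kcal/mol, about the same; the cyanomethyl member, -22.6 kcal/mol.

Next comes the transition state itself, and here the measures need defining: by bond order is meant the Wiberg bond order in the IAO basis, by charge the IAO charge, at B3LYP-D3(BJ)/ma-def2-SVP (with p functions on hydrogen). How far have the bonds come at that point? The transition state is early in all four members. That is one word for all four, and a sceptic wants a figure for each bond. Take the new bond N5-C8. In rising order of the share of its change in bond order that N5-C8 has made at the transition state: the 4-fluorobenzyl member, 20%, and the 4-cyanobenzyl member, 24%, and the propargyl member, 24%, about the same; the cyanomethyl member, 30%. Then the bond that breaks: what share of its change has C8-Br6 made at the same point? C8-Br6 stands at 43% of its change in bond order at the transition state of the propargyl member, and C8-Br6 stands at 43% of its change in bond order at the transition state of the 4-fluorobenzyl member. C8-Br6 stands at 43% of its change in bond order at the transition state of the 4-cyanobenzyl member, and C8-Br6 stands at 44% of its change in bond order at the transition state of the cyanomethyl member.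

That leaves the charges, and each of the three reacting atoms has to be asked about in turn. What does N5 carry at the transition state? In rising order of the charge on N5 at the transition state: the 4-fluorobenzyl member, -0.16 e, and the 4-cyanobenzyl member, -0.15 e, and the propargyl member, -0.14 e, about the same; the cyanomethyl member, -0.11 e. What does C8 carry, in the pair with the ring? The calculation assigns a charge of -0.12 e on C8 at the transition state of the 4-fluorobenzyl member and a charge of -0.13 e on C8 at the transition state of the 4-cyanobenzyl member. In the pair with the triple bond it assigns a charge of -0.15 e on C8 at the transition state of the propargyl member and a charge of -0.19 e on C8 at the transition state of the cyanomethyl member. Does the charge on C8 go along with the barrier in this series? Among the four members, in every pair that differs in both, the lower barrier in electronic energy above the separated molecules at ωB97M-V/def2-TZVP//B3LYP-D3(BJ)/ma-def2-SVP (with p functions on hydrogen) in a conductor-like polarizable continuum model of acetonitrile goes with the less negative charge on C8 at the transition state; in one further pair the barrier differs though that charge does not. Now Br6, the atom that leaves. In rising order of the charge on Br6 at the transition state: the 4-fluorobenzyl member, -0.55 e, and the 4-cyanobenzyl member, -0.54 e, about the same; the propargyl member, -0.51 e; the cyanomethyl member, -0.47 e. Does the charge on Br6 at the transition state go along with the barrier? Among the four members, in every pair that differs in both, the lower barrier in electronic energy above the separated molecules at ωB97M-V/def2-TZVP//B3LYP-D3(BJ)/ma-def2-SVP (with p functions on hydrogen) in a conductor-like polarizable continuum model of acetonitrile goes with the more negative charge on Br6 at the transition state.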